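What happens to the atoms in `O=[N+]([O-])/[C:4]([CH3:5])=[CH:6]/[CH:8]=[O:9]>>O=[N+]([O-])[C:4](=[CH2:5])/[CH:6]=[CH:8]\[OH:9]`, and what barrier does this step have?

H5-O9 has to form, and H5-C5 has to break. As drawn, from left to right, this step is a [1,5] sigmatropic shift of hydrogen from a methyl group, cis to the carbonyl group, to the oxygen of an enone or enal, giving a dienol. Take the reactant atom by atom. C5 is the methyl carbon, and H5 is one of its three hydrogens. C5 is attached to C4, which also bears the nitro group and is drawn with a double bond to C6. C6 carries one hydrogen and joins C8, the aldehyde carbon, whose double bond goes to O9. The drawn double bonds change places too: C5-C4 rises to a double bond, C4-C6 drops to a single bond, C6-C8 rises to a double bond, and C8-O9 drops to a single bond. New in the product, O9 bears the former H5 as a hydroxyl group, cis to C4 across C6-C8, and C5 is a methylene end.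

On geometries from B3LYP-D3(BJ)/def2-SVP throughout: electronic energies in the gas phase, with barriers from the reactant at its lowest located minimum. This step's barrier reads 30.4 kcal/mol at M06-2X/def2-TZVP and 31.0 kcal/mol at ωB97M-V/def2-TZVP, a move by +0.6 kcal/mol. Among the 225 steps of its class computed alike the median move is +0.5 kcal/mol; between +0.2 kcal/mol and +0.8 kcal/mol lie eight of ten: this step lies inside that span. On a next step computed alike the M06-2X/def2-TZVP barrier and the class's median together estimate the barrier that ωB97M-V/def2-TZVP would give, allowance 0.3 kcal/mol: it held in eight of ten or more of these steps. This step itself: 30.4 kcal/mol at M06-2X/def2-TZVP against 31.0 kcal/mol at ωB97M-V/def2-TZVP, 0.6 kcal/mol apart; with the median added 30.9 kcal/mol, 0.1 kcal/mol apart: within the allowance. The 225 steps counted include this step.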